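Problem. Formaldehyde and an imidic acid combine in one step: `[O:1]=[CH2:7].[H]/N=[C:6](/C)[OH:9]>>[H]/N=[C:6](/C)[O:1][CH2:7][OH:9]`. How high is the barrier, and which of the two new bonds, C7-O9 or C6-O1, is further along at the transition state? What follows is electronic energy at B3LYP-D3/TZVP in the gas phase wherever nothing else is named, with each barrier counted from the separate reactants, each as the data set optimised it on its own. The energies are the RGD1 data set's own, at B3LYP-D3/TZVP; the set assigned the saddle point to this reaction with a trained classifier and reports no path followed from it at a DFT level; bond orders and charges are ours, at B3LYP-D3(BJ)/def2-SVP on the data set's geometries.

Solution. What has to be known before any number is asked for? Which bonds change. The reactant `[O:1]=[CH2:7]` holds a carbon-oxygen double bond between O1 and C7. The reactant `[H]/N=[C:6](/C)[OH:9]` carries a hydroxyl group, O9, on the imine carbon C6, which also bears a methyl group. In the product `[H]/N=[C:6](/C)[O:1][CH2:7][OH:9]` it is O1 that sits on C6, and O9, still with its hydrogen, sits on C7. So C7-O9 forms, C6-O1 forms and C6-O9 breaks. The bond C7-O1 drops to a single bond. No hydrogen changes its place. The four atoms C6, O9, C7 and O1 make up a ring of four atoms at the saddle point, and formaldehyde stands in the product between C6 and the hydroxyl oxygen.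

What do the distances in that ring look like? The calculation gives 1.65 Å for C7-O9 and 2.13 Å for C6-O1 and 1.91 Å for C6-O9 at the transition state.

Distances alone do not say how much bonding there is, so a measure is needed: bond orders are Wiberg bond orders in the IAO basis and charges are IAO charges, at B3LYP-D3(BJ)/def2-SVP on the data set's geometries. How much of each new bond is there? By this measure the bond order of C7-O9 at the transition state, 0.62, is larger than that of C6-O1, 0.24. And as a share of each bond's own change between reactant and product? The calculation finds that C7-O9 has made 62% of its change in bond order at the transition state, while C6-O1 has made 23% of its change in bond order. For the pair of new bonds, C7-O9 is further along than C6-O1 at the transition state. What of the bond that breaks? Here C6-O9 has made 61% of its change in bond order at the transition state. The carbonyl bond of formaldehyde shows a C7-O1 bond order of 1.36.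

Where between the two sides does the saddle point stand? The calculation finds that on average the three forming and breaking bonds stand at 49% of their change in bond order, and this is a central transition state.

How high is the climb? For this four-membered ring the calculation gives a 49.7 kcal/mol barrier in electronic energy at B3LYP-D3/TZVP in the gas phase (above the separate reactants, each as the data set optimised it on its own). What does the product side have to show against that? The calculation gives a reaction energy of -15.7 kcal/mol in electronic energy at B3LYP-D3/TZVP in the gas phase (between the molecules of the two sides, each as the data set optimised it on its own). And the way back? For the back reaction the calculation gives a reverse barrier of 65.4 kcal/mol in electronic energy at B3LYP-D3/TZVP in the gas phase (above the product as the data set optimised it on its own).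

Answer: a barrier of 49.7 kcal/mol in electronic energy at B3LYP-D3/TZVP in the gas phase (above the separate reactants, each as the data set optimised it on its own); C7-O9 further along than C6-O1 at the transition state.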